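Start with what the drawing puts at the reacting atoms: `O=[C:1]1[CH2:4][C:3](C2CCC2)=[CH:5][CH2:6][O:2]1>>O=[C:1]=[O:2].C1CC([C:3](=[CH2:4])[CH:5]=[CH2:6])C1`.

As drawn, from left to right, this step is a retro-hetero-Diels-Alder loss of carbon dioxide from a 3,6-dihydro-2-pyranone to a diene.

The ring of the starting material holds six atoms, five carbons and one oxygen. C1 is the carbonyl carbon of the ester group, bonded to the ring oxygen O2 and to the methylene carbon C4. C4 links C1 to C3, and C3 carries the cyclobutyl group and a double bond to C5. C5 bears one hydrogen and is joined to a second methylene carbon, C6, which closes the ring on O2. The two bonds that break both start from these methylene carbons: C4-C1 breaks and C6-O2 breaks. C1 leaves with both its oxygens as carbon dioxide, `O=[C:1]=[O:2]`, and O2-C1 rises to a double bond. The chain of C4, C3, C5 and C6 becomes the diene `[CH2:6]=[CH:5][C:3](=[CH2:4])C1CCC1`: C4-C3 rises to a double bond, C5-C6 rises to a double bond, and C3-C5 drops to a single bond. C4 and C6 are now its methylene ends.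

No structure was relaxed in a solvent model: each such model acts on the gas-phase geometries as they are; a barrier is counted from the reactant at its lowest located minimum; all barriers rest on electronic energies from B3LYP-D3(BJ)/def2-SVP. For this step the calculation gives a barrier of 37.3 kcal/mol in the gas phase and of 34.2 kcal/mol in a conductor-like polarizable continuum model of acetonitrile: a change of -3.1 kcal/mol. Looking at all 493 counted steps of this class, a median shift of -2.4 kcal/mol is found, and a span of -4.2 kcal/mol to -0.8 kcal/mol for eight of ten; this step, itself counted, lies within that span. If a further step of this class is in question, the barrier in the gas phase less 2.4 kcal/mol serves as the estimate of the one in the conductor-like model of acetonitrile; the margin that goes with the estimate is 1.8 kcal/mol, the span's greatest distance from the median; that margin is on the change of medium alone; at 1.8 kcal/mol the margin is over half of the median's 2.4 kcal/mol: the rule says which way the barrier shifts rather than how far. Taking this step as the case, 37.3 kcal/mol less 2.4 kcal/mol is 34.9 kcal/mol, while the conductor-like model of acetonitrile gives 34.2 kcal/mol, and that leaves 0.7 kcal/mol, inside the margin; with nothing taken off the gap would be 3.1 kcal/mol.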